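How high is the barrier of this step, and where does the step finish?

The step as drawn: `O(c1c(O)cc(cc1)[C@H]1Oc2c([C@@H]1C)cc([CH:3]=[O:6])cc2OC)C.C1N2C(CC1)=NN(c1c(cc(C)cc1C)C)[C:8]2.CO>>c1c(C)c(c(C)cc1C)-[n+]1nc2CCCn2[c:8]1[C@@H:3](c1cc(OC)c2c(c1)[C@@H]([C@@H](c1ccc(c(c1)O)OC)O2)C)[O-:6].CO`.

In kind, the step is an addition of an N-heterocyclic carbene to an aldehyde, with methanol beside the oxygen.

Left side first. C3 is the aldehyde carbon of the substrate: double-bonded to O6, carrying one hydrogen and attached to a benzene ring. That benzene ring is fused to a five-membered ring holding an oxygen. C8 is the carbene carbon of the mesityltriazolylidene, and it stands between two nitrogens. One of them bears the mesityl group; the other is shared by both rings of the carbene. Each of those rings has five atoms.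

Right side. C3-C8 forms and C3-O6 turns into a single bond. O6 carries a negative charge in the product, and the nitrogen bearing the mesityl group carries a positive one. Methanol is drawn unchanged on both sides.

Note for later: the bond orders are of Wiberg's kind, from GFN2-xTB.

So, at the transition state, how long is C3-C8, and what bond orders do C3-C8 and C3-O6 have there? The saddle point shows C3-C8 of length 2.04 Å in the transition state and C3-C8 with a bond order of 0.40. Over at the oxygen, the calculation shows C3-O6 with a bond order of 1.53. On the far side of the step there is C3-C8 measuring 1.55 Å at the product end of the path.

Now the energy. The zero is the minimum on the reactant side, with gas-phase free energy (Grimme's treatment of low modes, at 298 K and 1 atm); at the reactant end the molecules lie together as a single complex. Energies and geometries were computed with OrbMol v2, a neural network potential. The potential imitates ωB97M-V/def2-TZVPD. A small network taught on similar steps at the potential's target DFT level corrected the electronic energies.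

For the climb, the computation yields a barrier of 7.6 kcal/mol. And for where the step finishes, it has an energy of reaction of 0.7 kcal/mol from the first minimum to the last, where the products lie together as one complex. Just one starting conformer and arrangement of the partners was followed. The drawing leaves out a hydrogen bond from a hydroxyl hydrogen of the methanol to O6, present at all three points. Thermal terms come from the uncorrected potential.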